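Student: What happens to the atoms in this step, and what is each molecule on the two sides?

Tutor: Start with the groups at the reacting atoms in the step as drawn, `O=C1CC[N+:7](=[CH2:4])[N-:2]1.CC(=O)N(C)[CH:5]=[CH2:9]>>CC(=O)N(C)[C@@H:5]1[CH2:4][N:7]2CCC(=O)[N:2]2[CH2:9]1`. As drawn, from left to right, this step is a 1,3-dipolar cycloaddition of an azomethine imine to an alkene. The azomethine imine `[CH2:4]=[N+:7]1CCC(=O)[N-:2]1` is a five-membered ring of two adjacent nitrogens, two methylene carbons and a carbonyl carbon. N7 bears the formal positive charge and a double bond to the methylene carbon C4, which lies outside the ring. N2 bears the formal negative charge and is bonded to N7 and to the carbonyl carbon. The alkene `[CH2:9]=[CH:5]N(C)C(C)=O` has its double bond between C5 and C9. C5 carries one hydrogen and the amide nitrogen, which holds a methyl group and an acetyl group; C9 is a methylene end. The product side has one neutral molecule, `CC(=O)N(C)[C@@H:5]1[CH2:4][N:7]2CCC(=O)[N:2]2[CH2:9]1`. C4-C5 and N2-C9 are the two new bonds. The C4-N7 bond drops to a single bond, and C5-C9 drops to a single bond. Both formal charges are gone. The atoms C4, C5, C9, N2 and N7 make up a new five-membered ring, which shares the bond between the two nitrogens with the ring of the azomethine imine. C5 is drawn there as a stereocentre.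

The two levels differ in how the energy is computed, not in the structures: the geometries are those of B3LYP-D3(BJ)/def2-SVP; reaction energies are differences between the separate, relaxed molecules of the two sides; the energies are electronic, in the gas phase. The reaction energy of this step is -28.5 kcal/mol at B3LYP/def2-SVP, -35.8 kcal/mol at B3LYP-D3(BJ)/def2-SVP; that is a shift of -7.3 kcal/mol. In this class, with 494 steps counted, the shift has a median of -8.6 kcal/mol, eight of ten from -10.2 kcal/mol to -7.3 kcal/mol; among those counted, this step lies at the upper end of that span. For a further step in this class, the estimate of the reaction energy at B3LYP-D3(BJ)/def2-SVP is the value at B3LYP/def2-SVP less 8.6 kcal/mol, with a margin of 1.6 kcal/mol, as far as that span reaches from the median; the margin is on the shift between the two levels alone, not on how accurate either level is. Worked on this step, -28.5 kcal/mol less 8.6 kcal/mol makes -37.1 kcal/mol; the value computed at B3LYP-D3(BJ)/def2-SVP is -35.8 kcal/mol, 1.3 kcal/mol away, inside the margin; the rule aside, 7.3 kcal/mol separates the value at B3LYP/def2-SVP from the value at B3LYP-D3(BJ)/def2-SVP.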